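Groups first, in `C[C@@H:7]1O[CH:4]=[C:3](O)[C:8]1=O>>C[C@@H:7]1O[C@@H:4]1[C:3](O)=[C:8]=O`: a methyl group on C7, a hydroxyl group on C3 and a ketone oxygen on C8. Sorted by what happens to the bonds, this step stands with steps that start from one molecule, from two public data sets, recomputed at one level, in which likewise a carbon-carbon bond forms, a carbon-carbon bond breaks, a carbon-carbon single bond becomes a double bond and a carbon-carbon double bond becomes a single bond. For the class it counts which bonds change and which of them share an atom, nothing else in the molecule; no member has more than 10 non-hydrogen atoms.

The reactant is a five-membered ring, running from C7 through the ring oxygen to C4, on to C3 and C8, and back to C7. The ring oxygen links C7 and C4, and each of these two carbons also bears one hydrogen. C3-C4 is the one carbon-carbon double bond of the ring. The ketone carbon C8 is bonded to C3 and C7 and bears no hydrogen. C7 is a drawn stereocentre.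

The changes all lie among the carbons C7, C4, C3 and C8. C7-C4 forms between the two carbons that flank the ring oxygen. C7-C8 breaks, which opens the five-membered ring. C8-C3 rises to a double bond. C3-C4 drops to a single bond.

The product is new in two places. C7, C4 and the oxygen now make a three-membered ring, and C4 is drawn as a second stereocentre. On C4 hangs a ketene: C3 bears the hydroxyl group and a double bond to C8, and C8 bears double bonds to C3 and to its oxygen.

One level throughout, B3LYP-D3(BJ)/def2-SVP, geometries and harmonic frequencies included; 298.15 K, an ideal gas at 1 atm; in this class one molecule passes through the saddle point; each barrier is taken from the minimum at the reactant end of the path. From electronic to Gibbs free energy a barrier adds three changes: zero-point energy, thermal enthalpy, and entropy times minus the temperature. This step has an electronic barrier of 80.7 kcal/mol; in free energy it stands at 77.6 kcal/mol: a correction of -3.1 kcal/mol. The entropy term alone comes to -0.5 kcal/mol: a single molecule keeps its translation and nearly all its rotation on the way to the saddle point. Counted over 812 of the class's steps, the correction has a median of -2.1 kcal/mol; the middle four fifths reach from -3.8 kcal/mol to -0.1 kcal/mol; the step told here lies inside that range. To estimate a further step of this class, take 2.1 kcal/mol off its electronic barrier and expect to be within 2.0 kcal/mol, as for at least four in five counted steps. Applied here the rule yields 78.6 kcal/mol, the calculation 77.6 kcal/mol; that leaves 1.0 kcal/mol, which is inside the margin.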